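`CC(=O)[C:7]#[N+:1][O-:2].C[C:8]#[C:3]CO`

Start with the ring of five reacting atoms at the saddle point: C7, N1 and O2 from one molecule, C8 and C3 from the other, in this reaction: `CC(=O)[C:7]#[N+:1][O-:2].C[C:8]#[C:3]CO>>CC(=O)[c:7]1[n:1][o:2][c:8](C)[c:3]1CO`.

The step drawn here, read from left to right, is a 1,3-dipolar cycloaddition of a nitrile oxide to an alkyne.

What is the left-hand molecule? `CC(=O)[C:7]#[N+:1][O-:2]` is the nitrile oxide, a chain of C7, N1 and O2 with a triple bond between C7 and N1 and a single bond between N1 and O2. N1 carries a formal positive charge and O2 a formal negative charge. C7 bears an acetyl group, whose carbonyl carbon is bonded directly to C7.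

And the partner? `C[C:8]#[C:3]CO` is an alkyne with its triple bond between C8 and C3. C8 bears a methyl group and C3 a hydroxymethyl group, so the two alkyne carbons carry different groups.

Which bonds must form? There are two. C7-C3 forms at the carbon end of the nitrile oxide, joining the carbon with the acetyl group to the carbon with the hydroxymethyl group. O2-C8 forms at the oxygen end, joining O2 to the carbon with the methyl group.

What becomes of the two triple bonds? C7-N1 drops from a triple to a double bond, and C3-C8 drops from a triple to a double bond as well. N1-O2 is drawn as a single bond on both sides of the arrow. The acetyl group and the hydroxymethyl group change none of their own bonds as drawn.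

New in `CC(=O)[c:7]1[n:1][o:2][c:8](C)[c:3]1CO` is a five-membered ring, an isoxazole, in which O2 is bonded to both N1 and C8, and the formal charges on N1 and O2 are gone.

Counted from the separated molecules; in this class two molecules meet at the saddle point; all at B3LYP-D3(BJ)/def2-SVP in the gas phase, the geometries and harmonic frequencies too. Vibrations keep half a quantum each even at absolute zero: the zero-point energy; its change on the way to the saddle point goes into the barrier. This reaction's barrier: 3.7 kcal/mol in electronic energy, 5.0 kcal/mol with zero-point energy; the correction is +1.3 kcal/mol. 118 reactions of the class are counted: their median correction is +0.6 kcal/mol, and four of five run from +0.3 kcal/mol to +1.0 kcal/mol. A margin of 0.4 kcal/mol around the electronic barrier plus 0.6 kcal/mol took in at least four in five of these reactions: keep it for a further reaction. For this reaction the sum is 4.3 kcal/mol, the computed barrier 5.0 kcal/mol: a gap of 0.7 kcal/mol, outside the margin.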